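Bonds to track in `C1C[C:7](=[O+:8][O-:6])C1.Cc1cccc([SH:5])c1>>Cc1cccc([S:5][C:7]2([O:8][OH:6])CCC2)c1`: C7-S5 and O6-H5 are new on the right, and S5-H5 is gone. The step drawn here, read from left to right, is an addition of the S-H bond of a single thiol molecule across a carbonyl oxide, computed in the gas phase. The carbonyl oxide `[O-:6][O+:8]=[C:7]1CCC1` is a four-membered carbon ring with an exocyclic oxygen-oxygen unit on one ring carbon. That ring carbon is C7: its two ring neighbours are methylene carbons, and it is double-bonded to O8, which carries the formal plus charge, while the terminal O6 carries the formal minus charge. The thiol `Cc1cccc([SH:5])c1` is a neutral benzene ring with S5 and a methyl group meta to each other; S5 holds H5 and one aryl carbon. H5 passes from S5 to O6. C7-O8 drops to a single bond, and both formal charges are absent on the product side. The product `Cc1cccc([S:5][C:7]2([O:8][OH:6])CCC2)c1` is one neutral molecule, a hydroperoxide and a thioether at once. In it C7 bears both S5 and O8. O8, O6 and H5 make up the hydroperoxide group on C7, and S5 is the thioether sulfur between C7 and the aryl carbon. The two levels differ in how the energy is computed, not in the structures: the geometries are those of B3LYP-D3(BJ)/def2-SVP; the energies are electronic, in the gas phase; each reaction energy is taken between the separate, relaxed molecules of the two sides. This step's reaction energy is -49.8 kcal/mol at B3LYP-D3(BJ)/def2-SVP and -44.0 kcal/mol at B3LYP-D3(BJ)/def2-TZVP: the reaction energy shifts by +5.8 kcal/mol. In this class, with 92 steps counted, shifts run from +5.2 kcal/mol to +7.4 kcal/mol in eight cases of ten, with a median of +6.0 kcal/mol; this step is among those counted and lies inside that span. For a further step in this class, add 6.0 kcal/mol to the value at B3LYP-D3(BJ)/def2-SVP, and the result estimates that step's reaction energy at B3LYP-D3(BJ)/def2-TZVP, give or take 1.4 kcal/mol, that span's farthest reach from its median; the margin is on the shift between the two levels alone, not on how accurate either level is. On this step: -49.8 kcal/mol plus 6.0 kcal/mol gives -43.8 kcal/mol, against -44.0 kcal/mol at B3LYP-D3(BJ)/def2-TZVP; the difference, 0.2 kcal/mol, is inside the margin; taken over unchanged, the value at B3LYP-D3(BJ)/def2-SVP would lie 5.8 kcal/mol from the one at B3LYP-D3(BJ)/def2-TZVP.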